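`C[C:3](=[O:5])[O:7][CH2:8][CH2:2]CCl>>C[C:3]([OH:5])=[O:7].ClC[CH:2]=[CH2:8]`

`C[C:3](=[O:5])[O:7][C@H:8]1CC[CH2:2]1>>C[C:3]([OH:5])=[O:7].C1C[CH:2]=[CH:8]1`

As drawn, from left to right, either reaction is an ester pyrolysis (syn elimination of an acid from a carboxylic or carbonic ester).

Both reactions share the acetyl unit and the same named atoms. In each, the H2-O5 bond forms, while the H2-C2 and C8-O7 bonds break. C2-C8 rises to a double bond, O7-C3 rises to a double bond, and C3-O5 drops to a single bond. The one group that is changed is the group on O7; C8 and C2 belong to it, and each of them loses a bond. The 3-chloropropyl member is an open-chain acetate ester: C8 and C2 are methylene carbons, and the chlorine stands on the carbon next to C2. The cyclobutyl member is the acetate ester of a four-membered ring, in which C8 and C2 are neighbours, also linked through two other methylene carbons. Acetic acid forms from both; the second product is allyl chloride from the 3-chloropropyl member and cyclobutene from the cyclobutyl member.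

The geometries come from B3LYP-D3(BJ)/def2-SVP for both kinds of energy, the harmonic frequencies from the same level; a gap is called only where it is larger than 1.0 kcal/mol; the zero of both barriers is the reactant at its lowest located minimum; every barrier below is computed at B3LYP-D3(BJ)/def2-SVP in the gas phase; for the free energies every molecule counts as an ideal gas at 1 atm and 298.15 K.

The barriers in electronic energy are 48.5 kcal/mol for the 3-chloropropyl member and 49.6 kcal/mol for the cyclobutyl member; the 3-chloropropyl member's is the lower by 1.1 kcal/mol.

In free energy the calculation gives 43.1 kcal/mol for the 3-chloropropyl member and 44.8 kcal/mol for the cyclobutyl member; the gap is 1.7 kcal/mol, and the lower barrier is the 3-chloropropyl member's.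

The change from electronic energy to free energy moves the 3-chloropropyl member's barrier by -5.4 kcal/mol and the cyclobutyl member's by -4.8 kcal/mol; the cyclobutyl member's barrier less the 3-chloropropyl member's makes a gap of +1.1 kcal/mol before the change and of +1.7 kcal/mol after, a move of 0.6 kcal/mol.

Over 157 counted pairs, made of 169 reactions of this class, barriers move by 4.9 kcal/mol in the median, gaps by 0.4 kcal/mol, each taken without its sign; in eight of ten pairs the gap moves by 1.1 kcal/mol at most; of the 105 pairs whose gap is called in electronic energy, the order is kept in free energy by 98, turned round by none and too close to call for 7; this pair is one of those counted.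

When a further pair of the class is taken up, the gap in electronic energy carries over to free energy as it is, within 1.1 kcal/mol in eight cases of ten; the barriers themselves move at least twice as far: 4.9 kcal/mol in the median against 0.4 kcal/mol; what is counted is how the change of the kind of energy carries through a pair, not the error of the harmonic treatment.

This pair's own move of the gap, 0.6 kcal/mol, lies within the 1.1 kcal/mol of eight in ten; the 3-chloropropyl member has the lower barrier in electronic energy and in free energy alike: the order holds.

How often such an estimate holds was counted on some computed cases of the class; for further cases it may hold less often.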